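The ring to watch is the ring of six reacting atoms at the saddle point of this step: `C[CH3:5].[H]/[N:4]=[C:9](\C)[N:2]=[C:3]=N>>[H]/N=[C:3](\[N:2]=[C:9](\C)[NH2:4])[CH2:5]C`. Going round it, the atoms are C5, H5, N4, C9, N2 and C3. Ethane brings C5 and H5, and the other molecule brings the remaining four.

Look at that partner as drawn. N4 carries one hydrogen and is double-bonded to C9, which also bears a methyl group. N2 links C9 to C3, and C3 has double bonds to N2 and to an end nitrogen with its own hydrogen.

Now read across the arrow. C5-H5 breaks. H5 ends up on N4, so N4-H5 forms, and the ethyl carbon C5 ends up on C3, so C5-C3 forms. Along the chain, C9-N4 drops to a single bond, C9-N2 rises to a double bond and C3-N2 drops to a single bond. The end nitrogen stays double-bonded to C3 in the product.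

As someone who plans reactions, I want to know two things. How high is the barrier to all this? And how far does that figure differ from one level of theory to another?

The saddle point and the minima on both sides were optimised at B3LYP-D3(BJ)/def2-SVP, and each other level here is a single point on those geometries. What follows is electronic energy at B3LYP-D3(BJ)/def2-SVP in the gas phase wherever nothing else is named, with each barrier counted from the separated molecules.

Now the shifts, beginning with the one that keeps the basis set. Set against B3LYP-D3(BJ)/def2-SVP, B3LYP/def2-SVP//B3LYP-D3(BJ)/def2-SVP raises the barrier, counted from the separated molecules, by 6.4 kcal/mol, both in electronic energy in the gas phase. The next two change both functional and basis set. Set against B3LYP-D3(BJ)/def2-SVP, M06-2X/def2-TZVP//B3LYP-D3(BJ)/def2-SVP raises the barrier, counted from the separated molecules, by 4.6 kcal/mol, both in electronic energy in the gas phase. Then comes the second of these. Set against B3LYP-D3(BJ)/def2-SVP, ωB97M-V/def2-TZVP//B3LYP-D3(BJ)/def2-SVP raises the barrier, counted from the separated molecules, by 4.5 kcal/mol, both in electronic energy in the gas phase.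

And the barriers themselves, in the same order of levels, with the geometry's own level at the head? On the geometries optimised at B3LYP-D3(BJ)/def2-SVP, the saddle point's and those of the minima on both sides, the barrier in electronic energy above the separated molecules in the gas phase comes to 41.4 kcal/mol at B3LYP-D3(BJ)/def2-SVP, 47.8 kcal/mol at B3LYP/def2-SVP, 46.1 kcal/mol at M06-2X/def2-TZVP and 46.0 kcal/mol at ωB97M-V/def2-TZVP.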